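You begin with the ring of six reacting atoms at the saddle point of this reaction: `C[CH:4]=[O:9].C=[CH:2][C:6](N)(O)[OH:3]>>C=[CH:2][CH:4](C)[OH:9].N[C:6](O)=[O:3]`. The steps of one class all share one pattern of changing bonds between the same elements; in this step a carbon-carbon bond forms, a hydrogen-oxygen bond forms, a carbon-carbon bond breaks, a hydrogen-oxygen bond breaks, a carbon-oxygen single bond becomes a double bond and a carbon-oxygen double bond becomes a single bond; the members are steps that start from two molecules, taken from a public data set and computed anew. The sorting looks at the changing bonds and at which of them share an atom, at nothing beyond in the molecules; the members hold up to 10 non-hydrogen atoms.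

What are the two molecules? One is a two-carbon aldehyde: C4 bears a methyl group and one hydrogen, and it is double-bonded to O9. The other has a three-carbon chain. Its alkene carbon C2 bears one hydrogen, a methylene end through its double bond, and a single bond to C6. And what does C6 carry besides C2? Three groups: an amino group, a hydroxy group and a second hydroxy group, made up of O3 and its hydrogen H3.

Which bonds change? C4-C2 forms, joining the aldehyde carbon to the alkene carbon. C2-C6 breaks. C6-O3 rises to a double bond. O3-H3 breaks and O9-H3 forms, which hands H3 from one oxygen to the other. C4-O9 drops to a single bond.

What is new in the products? C4 now bears a vinyl group and a hydroxy group along with its methyl group and hydrogen, and C6 now bears a carbonyl oxygen, O3, along with its amino and hydroxy groups.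

One level throughout, B3LYP-D3(BJ)/def2-SVP, geometries and harmonic frequencies included; 298.15 K, ideal gases at 1 atm each; in this class two molecules meet at the saddle point; each barrier is taken from the separated molecules. To reach a free energy of activation the electronic barrier is corrected for zero-point energy, for thermal enthalpy and, through minus the temperature times its change, for entropy. This step's barrier goes from 31.9 kcal/mol in electronic energy to 45.6 kcal/mol in free energy: by +13.7 kcal/mol. +13.8 kcal/mol is the entropy term by itself: where two molecules moved and turned freely, one unit does so at the saddle point, and the rest has become vibration. Four in five of 109 counted steps of the class show a correction from +9.4 kcal/mol to +12.7 kcal/mol, median +10.8 kcal/mol; this step's correction lies over that range. Adding 10.8 kcal/mol to the electronic barrier of each of these steps gave the one in free energy to within 1.9 kcal/mol in at least four cases in five: the margin to keep. 31.9 kcal/mol plus 10.8 kcal/mol makes 42.7 kcal/mol; computed: 45.6 kcal/mol; the gap, 2.9 kcal/mol, lies outside the margin. This step's electronic barrier is better taken from ωB97M-V/def2-TZVP, which on the same geometries gives 44.9 kcal/mol.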